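Start with the groups on the drawing: `CC/[CH:3]=[CH:4]/[C:9](C)=[CH2:7].N#C[C:5]#[CH:6]>>CC[C@@H:3]1[CH:4]=[C:9](C)[CH2:7][C:5](C#N)=[CH:6]1`. The step drawn here, read from left to right, is a Diels-Alder reaction with an alkyne as the dienophile.

The diene is `CC/[CH:3]=[CH:4]/[C:9](C)=[CH2:7]`, a chain of four carbons in the order C3, C4, C9, C7, with double bonds at C4-C3 and C7-C9 and a single bond at C9-C4. C3, at one end of the chain, carries an ethyl group and one hydrogen. Its neighbour C4 carries one hydrogen. C9 carries a methyl group, and C7, at the other end, is a methylene end with two hydrogens. As drawn, the ethyl group and C9 stand trans across the double bond C4-C3.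

The alkyne is `N#C[C:5]#[CH:6]`. Its triple bond joins C5 and C6. C5 carries the cyano group, and C6 is the terminal carbon with one hydrogen.

As drawn, the methylene end C7 pairs with the cyano-bearing C5, and the ethyl-bearing C3 pairs with C6. Two bonds form: C7-C5 and C3-C6. Four bonds already present change their order. C9-C4 rises to a double bond, C7-C9 drops to a single bond, C4-C3 drops to a single bond, and C5-C6 goes from a triple to a double bond. The ethyl, methyl and cyano groups keep their own bonds as drawn.

The product is `CC[C@@H:3]1[CH:4]=[C:9](C)[CH2:7][C:5](C#N)=[CH:6]1`, with a new six-membered carbon ring that holds the double bonds C9-C4 and C5-C6. C3 is now a saturated ring carbon and a stereocentre, bearing the ethyl group and one hydrogen, and C7 is now a ring methylene.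

Geometries from B3LYP-D3(BJ)/def2-SVP; on them electronic energies in the gas phase, barriers from the separated molecules. Between B3LYP-D3(BJ)/def2-SVP and B3LYP-D3(BJ)/def2-TZVP this step's barrier moves by +2.0 kcal/mol: from 13.5 kcal/mol to 15.5 kcal/mol. Among the 78 steps of its class computed alike the median move is +2.5 kcal/mol; between +1.6 kcal/mol and +3.1 kcal/mol lie eight of ten: this step lies inside that span. The barrier at B3LYP-D3(BJ)/def2-SVP with the class's median added came within 0.9 kcal/mol of the barrier at B3LYP-D3(BJ)/def2-TZVP in eight of ten or more of these steps: allow for as much on a next step of the class. For this step too the sum came within the allowance: 16.0 kcal/mol, 0.5 kcal/mol from its barrier at B3LYP-D3(BJ)/def2-TZVP.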